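`N#C[C:9]([CH:6]=[CH2:4])=[CH2:7].C/[CH:8]=[CH:2]/[N+](=O)[O-]`

Two new bonds have to be made, C4-C2 and C7-C8, and no bond of the drawn structures is lost outright. The diene `[CH2:4]=[CH:6][C:9](=[CH2:7])C#N` carries a cyano group on C9, with the methylene ends C4 and C7 at its termini. The alkene `C/[CH:8]=[CH:2]/[N+](=O)[O-]` carries a nitro group on C2 and a methyl group on C8. With labels on the reacting atoms the step is `N#C[C:9]([CH:6]=[CH2:4])=[CH2:7].C/[CH:8]=[CH:2]/[N+](=O)[O-]>>C[C@H:8]1[CH2:7][C:9](C#N)=[CH:6][CH2:4][C@@H:2]1[N+](=O)[O-]`. C4-C6, C9-C7 and C2-C8 each drop to a single bond, and C6-C9 rises to a double bond. The product `C[C@H]1CC(C#N)=CC[C@@H]1[N+](=O)[O-]` is a six-membered carbocycle with the nitro and methyl groups on neighbouring ring carbons. At the saddle point the reacting atoms form a ring of six atoms, and its shape is exo.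

The saddle point and the minima on both sides were optimised once, and every other level of theory enters as a single point on those structures. As for the convention, the level is B3LYP-D3(BJ)/def2-SVP in the gas phase and the energies are given in electronic energy, unless something else is named; a barrier is counted from the separated molecules. How high is the barrier at the geometry's own level, and what does each of the other levels make of the same step?

At the level of the optimisation the step has a barrier of 9.8 kcal/mol in electronic energy above the separated molecules at B3LYP-D3(BJ)/def2-SVP in the gas phase. The dispersion-free variant of that level yields a barrier of 20.1 kcal/mol in electronic energy above the separated molecules at B3LYP/def2-SVP//B3LYP-D3(BJ)/def2-SVP in the gas phase. The triple-zeta single point yields a barrier of 13.9 kcal/mol in electronic energy above the separated molecules at B3LYP-D3(BJ)/def2-TZVP//B3LYP-D3(BJ)/def2-SVP in the gas phase. Next comes a barrier of 8.1 kcal/mol in electronic energy above the separated molecules at PBE0-D3(BJ)/def2-SVP//B3LYP-D3(BJ)/def2-SVP in the gas phase. The remaining level has a barrier of 14.1 kcal/mol in electronic energy above the separated molecules at ωB97X-D/def2-SVP//B3LYP-D3(BJ)/def2-SVP in the gas phase.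

How does the energy of reaction come out in the same series? The optimisation level has a reaction energy in electronic energy between the separate, relaxed molecules of the two sides at B3LYP-D3(BJ)/def2-SVP in the gas phase that comes to -49.1 kcal/mol. The calculation then finds a reaction energy in electronic energy between the separate, relaxed molecules of the two sides at B3LYP/def2-SVP//B3LYP-D3(BJ)/def2-SVP in the gas phase that comes to -41.0 kcal/mol. Third in the series stands a reaction energy in electronic energy between the separate, relaxed molecules of the two sides at B3LYP-D3(BJ)/def2-TZVP//B3LYP-D3(BJ)/def2-SVP in the gas phase that comes to -41.2 kcal/mol. The fourth entry is a reaction energy in electronic energy between the separate, relaxed molecules of the two sides at PBE0-D3(BJ)/def2-SVP//B3LYP-D3(BJ)/def2-SVP in the gas phase that comes to -59.2 kcal/mol. The series closes with a reaction energy in electronic energy between the separate, relaxed molecules of the two sides at ωB97X-D/def2-SVP//B3LYP-D3(BJ)/def2-SVP in the gas phase that comes to -56.7 kcal/mol.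

The shifts of the barrier against the geometry's own level are taken in the same order of levels. In electronic energy in the gas phase, the change from B3LYP-D3(BJ)/def2-SVP to B3LYP/def2-SVP//B3LYP-D3(BJ)/def2-SVP raises the barrier, counted from the separated molecules, by 10.4 kcal/mol. In electronic energy in the gas phase, the change from B3LYP-D3(BJ)/def2-SVP to B3LYP-D3(BJ)/def2-TZVP//B3LYP-D3(BJ)/def2-SVP raises the barrier, counted from the separated molecules, by 4.1 kcal/mol. In electronic energy in the gas phase, the change from B3LYP-D3(BJ)/def2-SVP to PBE0-D3(BJ)/def2-SVP//B3LYP-D3(BJ)/def2-SVP lowers the barrier, counted from the separated molecules, by 1.7 kcal/mol. In electronic energy in the gas phase, the change from B3LYP-D3(BJ)/def2-SVP to ωB97X-D/def2-SVP//B3LYP-D3(BJ)/def2-SVP raises the barrier, counted from the separated molecules, by 4.3 kcal/mol.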